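`CC(C)(C)[C:2](/[CH:11]=[CH:7]\[CH:9]=[CH:4]/[CH:8]=[CH2:5])=[CH2:10]`

Let us look at the board. C2 carries the tert-butyl group, and C2 is joined by a double bond to the methylene end C10, a reacting atom. From C2 the chain runs through C11, C7, C9, C4 and C8 to the other methylene end, C5, which bears no group at all. We write the step out: `CC(C)(C)[C:2](/[CH:11]=[CH:7]\[CH:9]=[CH:4]/[CH:8]=[CH2:5])=[CH2:10]>>CC(C)(C)/[C:2]1=[CH:11]/[CH:7]=[CH:9]\[CH:4]=[CH:8]/[CH2:5][CH2:10]1`. The two methylene ends meet: C5-C10 forms as a new bond. C2-C10, C11-C7, C9-C4 and C8-C5 drop to single bonds, and C11-C2, C7-C9 and C4-C8 rise to double bonds. The product is a ring of eight carbons.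

As drawn, from left to right, this step is an 8 pi electrocyclic ring closure of an octatetraene. The barrier is counted from the lowest conformer of the tetraene; the reactant end of the computed path is a coiled form of the chain that lies above that conformer, so the small height over that end is not the barrier of the reaction.

The saddle point and the minima on both sides were optimised at B3LYP-D3(BJ)/def2-SVP, and we take every other level as a single point on those geometries. How high is the barrier at each of these levels? How far does the number differ from one level to the next? Unless something else is named, barriers are counted from the reactant at its lowest located minimum and given in electronic energy, in the gas phase, at B3LYP-D3(BJ)/def2-SVP. We begin with the geometry's own level, where the calculation has a barrier of 9.9 kcal/mol above the reactant at its lowest located minimum, in electronic energy at B3LYP-D3(BJ)/def2-SVP in the gas phase. Changing the basis set alone, we arrive at a barrier of 11.3 kcal/mol above the reactant at its lowest located minimum, in electronic energy at B3LYP-D3(BJ)/def2-TZVP//B3LYP-D3(BJ)/def2-SVP in the gas phase. Changing the functional on the original basis set brings a barrier of 12.7 kcal/mol above the reactant at its lowest located minimum, in electronic energy at ωB97X-D/def2-SVP//B3LYP-D3(BJ)/def2-SVP in the gas phase. The next single point gives a barrier of 13.7 kcal/mol above the reactant at its lowest located minimum, in electronic energy at ωB97X-D/6-311+G(d,p)//B3LYP-D3(BJ)/def2-SVP in the gas phase. The last one carries a barrier of 12.6 kcal/mol above the reactant at its lowest located minimum, in electronic energy at M06-2X/6-31G(d)//B3LYP-D3(BJ)/def2-SVP in the gas phase.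

Now the two ends of the step, taken in the same order. For the tetraene and the ring, we start from a reaction energy that comes to -12.6 kcal/mol between the reactant and the product, each at its lowest located minimum, in electronic energy at B3LYP-D3(BJ)/def2-SVP in the gas phase. Next we have a reaction energy that comes to -8.8 kcal/mol between the reactant and the product, each at its lowest located minimum, in electronic energy at B3LYP-D3(BJ)/def2-TZVP//B3LYP-D3(BJ)/def2-SVP in the gas phase. The calculation then offers a reaction energy that comes to -17.9 kcal/mol between the reactant and the product, each at its lowest located minimum, in electronic energy at ωB97X-D/def2-SVP//B3LYP-D3(BJ)/def2-SVP in the gas phase. After that stands a reaction energy that comes to -14.8 kcal/mol between the reactant and the product, each at its lowest located minimum, in electronic energy at ωB97X-D/6-311+G(d,p)//B3LYP-D3(BJ)/def2-SVP in the gas phase. The final entry is a reaction energy that comes to -15.5 kcal/mol between the reactant and the product, each at its lowest located minimum, in electronic energy at M06-2X/6-31G(d)//B3LYP-D3(BJ)/def2-SVP in the gas phase.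

We return to the barrier and set each single point against the geometry's own level. To begin with, from B3LYP-D3(BJ)/def2-SVP to B3LYP-D3(BJ)/def2-TZVP//B3LYP-D3(BJ)/def2-SVP the barrier, counted from the reactant at its lowest located minimum, rises by 1.4 kcal/mol; both barriers are in electronic energy in the gas phase. Next, from B3LYP-D3(BJ)/def2-SVP to ωB97X-D/def2-SVP//B3LYP-D3(BJ)/def2-SVP the barrier, counted from the reactant at its lowest located minimum, rises by 2.8 kcal/mol; both barriers are in electronic energy in the gas phase. Then, from B3LYP-D3(BJ)/def2-SVP to ωB97X-D/6-311+G(d,p)//B3LYP-D3(BJ)/def2-SVP the barrier, counted from the reactant at its lowest located minimum, rises by 3.8 kcal/mol; both barriers are in electronic energy in the gas phase. Finally, from B3LYP-D3(BJ)/def2-SVP to M06-2X/6-31G(d)//B3LYP-D3(BJ)/def2-SVP the barrier, counted from the reactant at its lowest located minimum, rises by 2.7 kcal/mol; both barriers are in electronic energy in the gas phase.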